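`[CH2:7]=[N+:9]=[N-:2].C[Si](C)(C)[C:3](C)=[CH2:1]>>C[Si](C)(C)[C@:3]1(C)[N:2]=[N:9][CH2:7][CH2:1]1`

`[CH2:7]=[N+:9]=[N-:2].C[C:3]([N+](=O)[O-])=[CH2:1]>>C[C@@:3]1([N+](=O)[O-])[N:2]=[N:9][CH2:7][CH2:1]1`

Taken from left to right as drawn, the one reaction is a 1,3-dipolar cycloaddition of a diazo compound to an alkene and so is the other.

The trimethylsilyl member and the nitro member have the same diazo compound on the left-hand side, a chain of C7, N9 and N2. C7 is a methylene carbon double-bonded to N9, which carries a formal positive charge, and N9 is double-bonded to N2, which carries a formal negative charge. Its partner on that side is, in each member, an alkene with the double bond C1-C3, in which C1 is a terminal methylene carbon and C3 bears a methyl group. The right-hand side of each member holds one molecule, a five-membered ring running from C3 through N2, N9, C7 and C1 back to C3. This ring has two new bonds, C7-C1 and N2-C3. C7-N9 drops to a single bond, and C1-C3 drops to a single bond. The two formal charges of the diazo compound are gone. The changed group is the substituent on C3: the trimethylsilyl member has a trimethylsilyl group there, attached through silicon, and the nitro member has a nitro group, attached through nitrogen. On both sides that group sits directly on C3, one of the atoms whose bonds change.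

Gas phase and electronic energy are common to the four reaction energies; the four numbers rest on the structures optimised at B3LYP-D3(BJ)/def2-SVP; lower means further towards the negative; at 1.0 kcal/mol or less apart, two reaction energies are too close to call; one definition serves both members: right-hand side less left-hand side, taken between the separate, relaxed molecules of the two sides. The trimethylsilyl member's reaction energy at B3LYP-D3(BJ)/def2-SVP amounts to -35.9 kcal/mol, the nitro member's to -33.6 kcal/mol: the trimethylsilyl member is lower in reaction energy by 2.3 kcal/mol. At ωB97M-V/def2-TZVP the trimethylsilyl member shows a reaction energy of -40.0 kcal/mol, the nitro member one of -39.2 kcal/mol; neither is named as the lower, since 0.8 kcal/mol is too close to call. Subtracting the trimethylsilyl member's reaction energy from the nitro member's gives the energy of a formal exchange: the nitro member's reaction forwards, the trimethylsilyl member's backwards. The trimethylsilyl member's reaction energy shifts by -4.1 kcal/mol between B3LYP-D3(BJ)/def2-SVP and ωB97M-V/def2-TZVP; the nitro member's shifts by -5.6 kcal/mol; the difference between the two changes by 1.5 kcal/mol, from +2.3 kcal/mol to +0.8 kcal/mol. For this class the count runs over 132 pairs, which draw on 150 reactions: a pair's difference changes by a median of 0.5 kcal/mol, against 5.8 kcal/mol for a reaction energy alone, both as sizes; in eight pairs out of ten the change is 1.3 kcal/mol or less; 92 pairs can be ranked at B3LYP-D3(BJ)/def2-SVP, and at ωB97M-V/def2-TZVP the ranking is unchanged in 77, reversed in none and lost, as too close, in 15; that count includes this pair. Given a further pair from this class, the difference at B3LYP-D3(BJ)/def2-SVP is kept as the estimate at ωB97M-V/def2-TZVP, with 1.3 kcal/mol either way covering eight cases out of ten; of the 92 ranked pairs the ranking survives in 77; for a single reaction energy the median shift is 5.8 kcal/mol, two times the difference's 0.5 kcal/mol or more; the counts compare one setting with the other and give no verdict on either level. For this pair the rule is off by 1.5 kcal/mol, a miss outside the 1.3 kcal/mol that covers eight pairs in ten; at B3LYP-D3(BJ)/def2-SVP the lower reaction energy belongs to the trimethylsilyl member; at ωB97M-V/def2-TZVP the call is too close.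

How often such an estimate holds was counted on some computed cases of the class; for further cases it may hold less often.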